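`c1cc([CH:5]=[CH2:6])cs1.Fc1cc(F)cc([C:2](=[O:9])[O:7][OH:4])c1`

Let us start at the double bond: C5 carries the thiophene ring, and C6 is the methylene end with only hydrogens on it. In the other molecule O4 carries H4 and is joined to O7. O7 is bonded to C2, which also carries the carbonyl oxygen O9 and a benzene ring with two fluorine atoms. We write the whole thing out on the board: `c1cc([CH:5]=[CH2:6])cs1.Fc1cc(F)cc([C:2](=[O:9])[O:7][OH:4])c1>>c1cc([C@@H:5]2[CH2:6][O:4]2)cs1.Fc1cc(F)cc([C:2]([OH:9])=[O:7])c1`.

The step drawn here, read from left to right, is an epoxidation of an alkene by a peracid (the Prilezhaev reaction).

Reading the drawing, C6-O4 and C5-O4 form, O4-O7 breaks, O4-H4 breaks and H4-O9 forms. Three bonds form and two break.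

Before any numbers, we take the forecaster's line on these structures. The forecaster reasoned that the two fluorine atoms should make the peracid a stronger electrophile. It reasoned that the thiophene ring should donate into the double bond, and that this too would lower the barrier. The forecaster expected C6-O4 to change before C5-O4, since C6 should be the open, more nucleophilic carbon. It expected an early transition state with long carbon-oxygen bonds, and it reasoned that a strongly exothermic step would put the saddle there. It pictured a single saddle with no intermediate, so the path should run in one stage.

Now the path itself. Energies are given in electronic energy at B3LYP-D3(BJ)/def2-SVP in the gas phase, unless something else is named, and a barrier is counted from the complex of the two partners. Bond orders are Wiberg bond orders in the IAO basis. We put our eyes on O4 and the atoms around it. In the calculation, at 1% of the stretch of the path in which the bonds change the electronic energy at B3LYP-D3(BJ)/def2-SVP in the gas phase is 13.0 kcal/mol above the complex of the two partners, with C6-O4 at 2.34 Å (bond order 0.07), C5-O4 at 2.59 Å (0.04), H4-O9 at 1.76 Å (0.09), O4-H4 at 0.99 Å (0.76), O4-O7 at 1.50 Å (0.90).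

Where does the transition state lie? The transition state lies at 27% of the stretch of the path in which the bonds change. The blind forecast that the transition state would be early holds: judged by how far the bond changes have come at the transition state, 23% on average (under 40% early, over 60% late), the transition state is early; the per cent of the stretch says where it lies on the way, which is another measure.

How high is that saddle point? The calculation gives a barrier of 29.1 kcal/mol in electronic energy above the complex of the two partners at ωB97M-V/def2-TZVP//B3LYP-D3(BJ)/def2-SVP in the gas phase. Right beside it stands a barrier of 20.8 kcal/mol in electronic energy above the complex of the two partners at B3LYP-D3(BJ)/def2-SVP in the gas phase. The blind forecast of 13.0 kcal/mol for the barrier in electronic energy above the complex of the two partners at B3LYP-D3(BJ)/def2-SVP in the gas phase came out 7.8 kcal/mol too low.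

Do the bonds change in one sweep or one after the other? The blind forecast that the path would run in one stage holds: along the path the bonds change in one stage.

Then the two new bonds at O4, C6-O4 and C5-O4: which moves ahead? The forecast that C6-O4 would change before C5-O4 along the path holds: along the path C5-O4 lags behind C6-O4. C6-O4 reaches half of its change at 34% of the stretch of the path in which the bonds change, and C5-O4 reaches half of its change at 72% of that stretch. At the transition state, C6-O4 is further along than C5-O4.

Turning to O4-O7, O4-O7 reaches half of its change at 30% of the stretch of the path in which the bonds change. What does H4 do between O4 and O9? Along the path H4-O9 and O4-H4 change together, and O4-H4 reaches half of its change at 82% of the stretch of the path in which the bonds change. Along the path O4-H4 lags behind O4-O7.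

Back to O4 and its neighbours, where at 97% of the stretch of the path in which the bonds change the electronic energy at B3LYP-D3(BJ)/def2-SVP in the gas phase is 26.0 kcal/mol below the complex of the two partners, with C6-O4 at 1.40 Å (bond order 0.97), C5-O4 at 1.72 Å (0.74), H4-O9 at 1.01 Å (0.69), O4-H4 at 1.60 Å (0.16), O4-O7 at 2.44 Å (0.01).

The point at 97% of that stretch is not the path's end: its energy stands 23.3 kcal/mol above the minimum at the product end of the path. The step has a reaction energy of -49.3 kcal/mol in electronic energy between the minima at the two ends of the path at B3LYP-D3(BJ)/def2-SVP in the gas phase.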